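The groups on the reacting atoms can be read from `CC(C)(C)Oc1cc[c:7](-[c:8]2[n:4][o:1][c:5](=O)[o:9]2)cn1>>CC(C)(C)Oc1cc[c:7]([N:4]=[C:8]=[O:9])cn1.O=[C:5]=[O:1]`. C7 is a carbon of a pyridine ring that also bears a tert-butoxy group, and C7 is bonded to C8. The second ring has five members. It runs from C8 through N4, O1 and C5 to O9. C5 also carries a double-bonded oxygen. On the right, C7 stands on N4 of the isocyanate, and C5 has left with O1 as carbon dioxide. C7-N4 forms, while C7-C8, N4-O1 and C5-O9 break. C8-O9 rises to a double bond in the isocyanate, and C5-O1 rises to a double bond in the carbon dioxide.

The step drawn here, read from left to right, is a loss of carbon dioxide from a dioxazolone to an isocyanate (the Lossen type).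

What should set the height of the barrier? The forecaster reasoned that the weak nitrogen-oxygen bond would start the cleavage. It reasoned that the departure of a very stable carbon dioxide would help too. The forecaster expected the pyridyl group to migrate readily by bridging between C8 and N4. The forecaster thought the tert-butoxy donor would help the migrating carbon, and it thought the ring nitrogen would partly offset that help.

What should the energy of the whole step be? The forecaster argued that the new cumulated double bonds and the stable carbon dioxide would outweigh the weak bonds lost. It expected this gain in bond strength to dominate over one molecule becoming two.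

How high is the saddle point? Energies are given in electronic energy at ωB97M-V/def2-TZVP//B3LYP-D3(BJ)/def2-SVP in the gas phase, unless something else is named, and a barrier is counted from the reactant at its lowest located minimum. The calculation finds a 44.3 kcal/mol barrier in electronic energy above the reactant at its lowest located minimum at ωB97M-V/def2-TZVP//B3LYP-D3(BJ)/def2-SVP in the gas phase. The blind forecast of 34.0 kcal/mol for the barrier in electronic energy above the reactant at its lowest located minimum at ωB97M-V/def2-TZVP//B3LYP-D3(BJ)/def2-SVP in the gas phase came out 10.3 kcal/mol too low.

What happens to that number as the kind of energy changes? Zero-point energy is the vibrational energy that a molecule keeps even at absolute zero. With this term included, the saddle point stands at a 41.2 kcal/mol barrier in electronic energy with zero-point energy above the reactant at its lowest located minimum at ωB97M-V/def2-TZVP//B3LYP-D3(BJ)/def2-SVP in the gas phase. Enthalpy comes next, with a 41.9 kcal/mol barrier in enthalpy above the reactant at its lowest located minimum at ωB97M-V/def2-TZVP//B3LYP-D3(BJ)/def2-SVP in the gas phase. The free energy gives a 40.0 kcal/mol barrier in free energy (harmonic, 1 atm) above the reactant at its lowest located minimum at ωB97M-V/def2-TZVP//B3LYP-D3(BJ)/def2-SVP in the gas phase. Treating the low modes after Grimme brings a 40.4 kcal/mol barrier in free energy (low modes after Grimme, 1 atm) above the reactant at its lowest located minimum at ωB97M-V/def2-TZVP//B3LYP-D3(BJ)/def2-SVP in the gas phase. The other standard state gives a 40.0 kcal/mol barrier in free energy (harmonic, 1 M) above the reactant at its lowest located minimum at ωB97M-V/def2-TZVP//B3LYP-D3(BJ)/def2-SVP in the gas phase and a 40.4 kcal/mol barrier in free energy (low modes after Grimme, 1 M) above the reactant at its lowest located minimum at ωB97M-V/def2-TZVP//B3LYP-D3(BJ)/def2-SVP in the gas phase.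

What do other levels make of the same geometries? With the saddle point and the minima on both sides kept as optimised at B3LYP-D3(BJ)/def2-SVP, the barrier in electronic energy above the reactant at its lowest located minimum in the gas phase comes to 41.1 kcal/mol at B3LYP-D3(BJ)/def2-SVP, 39.9 kcal/mol at B3LYP-D3(BJ)/6-31G(d), 46.3 kcal/mol at M06-2X/6-311+G(d,p), 42.3 kcal/mol at ωB97X-D/6-311+G(d,p) and 44.3 kcal/mol at ωB97M-V/def2-TZVP. Taken one at a time, in electronic energy in the gas phase, the change from B3LYP-D3(BJ)/def2-SVP to B3LYP-D3(BJ)/6-31G(d)//B3LYP-D3(BJ)/def2-SVP lowers the barrier, counted from the reactant at its lowest located minimum, by 1.2 kcal/mol. Then, in electronic energy in the gas phase, the change from B3LYP-D3(BJ)/def2-SVP to M06-2X/6-311+G(d,p)//B3LYP-D3(BJ)/def2-SVP raises the barrier, counted from the reactant at its lowest located minimum, by 5.2 kcal/mol. Finally, in electronic energy in the gas phase, the change from B3LYP-D3(BJ)/def2-SVP to ωB97X-D/6-311+G(d,p)//B3LYP-D3(BJ)/def2-SVP raises the barrier, counted from the reactant at its lowest located minimum, by 1.2 kcal/mol.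

Where does the step lead? The path ends with a reaction energy of -39.2 kcal/mol in electronic energy between the minima at the two ends of the path at ωB97M-V/def2-TZVP//B3LYP-D3(BJ)/def2-SVP in the gas phase. The geometry's own level gives a reaction energy of -44.5 kcal/mol in electronic energy between the minima at the two ends of the path at B3LYP-D3(BJ)/def2-SVP in the gas phase. The separated molecules show a reaction energy of -35.9 kcal/mol in electronic energy between the separate, relaxed molecules of the two sides at ωB97M-V/def2-TZVP//B3LYP-D3(BJ)/def2-SVP in the gas phase. The blind forecast of -55.0 kcal/mol for the reaction energy in electronic energy between the separate, relaxed molecules of the two sides at ωB97M-V/def2-TZVP//B3LYP-D3(BJ)/def2-SVP in the gas phase came out 19.1 kcal/mol too low.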